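One group separates the two dienes. `[CH2:4]=[CH:8]/[CH:1]=[CH:5]/OC` carries a methoxy group on C5, and `[CH2:4]=[CH:8][CH:1]=[CH2:5]` carries a hydrogen at that position. The partner in both reactions is `C[N:7]=[O:9]`, and the methoxy member ends as the six-membered ring `CO[C@H:5]1[CH:1]=[CH:8][CH2:4][N:7](C)[O:9]1`. Two bonds form in the same step, C4-N7 and C5-O9. The group sits directly on C5, an atom that gains a bond; C4, at the other end of the diene, gains the bond to N7.

Three things are open. What does the group do to the barrier? How does each new bond stand at the transition state, the one at the group's own carbon and the one at the other end of the diene? What charge sits on the reacting atoms?

Take the barrier to begin with. Energies are given in electronic energy at ωB97M-V/def2-TZVP//B3LYP-D3(BJ)/def2-SVP in the gas phase, unless something else is named, and a barrier is counted from the separated molecules. The calculation on this pair finds that going from the hydrogen member to the methoxy member lowers the barrier in electronic energy above the separated molecules at ωB97M-V/def2-TZVP//B3LYP-D3(BJ)/def2-SVP in the gas phase by 1.5 kcal/mol, from 13.8 kcal/mol to 12.3 kcal/mol. The geometry calculations carry barriers of their own, and the barrier in electronic energy above the separated molecules at B3LYP-D3(BJ)/def2-SVP in the gas phase for the methoxy member, 2.8 kcal/mol, is lower than that for the hydrogen member, 4.5 kcal/mol.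

Now the transition states. In each member the reacting atoms form a ring of six atoms, endo in shape. Bond orders are Wiberg bond orders in the IAO basis and charges are IAO charges, at B3LYP-D3(BJ)/def2-SVP.

How long is the forming bond at the carbon that carries the group? C5-O9 at the transition state of the methoxy member, 2.52 Å, is shorter than that bond at the transition state of the hydrogen member, 2.60 Å.

And the forming bond at the other end of the diene? C4-N7 at the transition state of the hydrogen member, 1.94 Å, is shorter than that bond at the transition state of the methoxy member, 1.98 Å.

Which new bond has come further within each member? At the transition state of the hydrogen member, C4-N7 is further along than C5-O9, and C4-N7 is further along than C5-O9 at the transition state of the methoxy member. Where on the path do these structures stand? The transition state is early in both members.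

Where does the step end? The two product rings differ by the one group, and the reaction energy in electronic energy between the separate, relaxed molecules of the two sides at ωB97M-V/def2-TZVP//B3LYP-D3(BJ)/def2-SVP in the gas phase for the methoxy member, -37.1 kcal/mol, is lower than that for the hydrogen member, -35.2 kcal/mol.

That leaves the charges at the transition states. Start at the atom that bears the group: the charge on C5 at the transition state of the hydrogen member, -0.27 e, is more negative than that at the transition state of the methoxy member, 0.10 e. The partner's two atoms come next, N7 taking the bond to C4 and O9 the bond to C5. The charge on N7 at the transition state of the methoxy member, 0.07 e, is more negative than that at the transition state of the hydrogen member, 0.10 e, and the charge on O9 at the transition state of the methoxy member, -0.37 e, is more negative than that at the transition state of the hydrogen member, -0.32 e.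

Does the charge on O9 go along with the barrier in this pair?

In this pair the lower barrier in electronic energy above the separated molecules at ωB97M-V/def2-TZVP//B3LYP-D3(BJ)/def2-SVP in the gas phase goes with the more negative charge on O9 at the transition state.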